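`[BH3-:4][NH3+:7].CC(C)/[CH:8]=[N:3]/C`

Two bonds have to be made, H7-N3 and H4-C8, and two have to be broken, H7-N7 and B4-H4, in the step `[BH3-:4][NH3+:7].CC(C)/[CH:8]=[N:3]/C>>[BH2:4][NH2:7].CC(C)[CH2:8][NH:3]C`. The step drawn here, read from left to right, is a transfer of two hydrogens from an amine borane to an imine. On the left, the amine borane joins B4 and N7; B4 carries three hydrogens, H4 among them, and a formal negative charge, while N7 carries three hydrogens, H7 among them, and a formal positive charge. The imine has C8 doubly bonded to N3; C8 bears one hydrogen and an isopropyl group, and N3 bears a methyl group. On the right, H7 has passed from N7 to N3 and H4 from B4 to C8, and C8-N3 drops to a single bond. One product is a neutral molecule in which B4 and N7 each carry two hydrogens. The other is an amine: N3 holds the former H7, the methyl group and C8, and C8 holds two hydrogens and the isopropyl group. The geometries come from B3LYP-D3(BJ)/def2-SVP and stay the same at both levels; by reaction energy is meant the difference between the separate, relaxed molecules of the two sides; the energies are electronic, in the gas phase. This step's reaction energy reads -26.9 kcal/mol at B3LYP-D3(BJ)/def2-SVP and -26.0 kcal/mol at B3LYP-D3(BJ)/def2-TZVP: the reaction energy shifts by +0.9 kcal/mol. In this class, with 127 steps counted, shifts run from +0.5 kcal/mol to +1.8 kcal/mol in eight cases of ten, with a median of +1.1 kcal/mol; this step, one of those counted, lies inside that span. As to a further step of the class, add 1.1 kcal/mol to the value at B3LYP-D3(BJ)/def2-SVP, and the result estimates that step's reaction energy at B3LYP-D3(BJ)/def2-TZVP, usually to within 0.7 kcal/mol (how far that span reaches from its median); such a margin covers the move from one level to the other and says nothing of the error left at the second. On this step: -26.9 kcal/mol plus 1.1 kcal/mol gives -25.8 kcal/mol; at B3LYP-D3(BJ)/def2-TZVP the calculation gives -26.0 kcal/mol; the difference, 0.2 kcal/mol, is inside the margin.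

How often such an estimate holds was counted on some computed cases of the class; for further cases it may hold less often.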